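The reaction as drawn is `C/[N+:8]([O-:2])=[CH:6]/c1ccc(Cl)cc1.C[C:7]#[C:4]Br>>C[N:8]1[O:2][C:4](Br)=[C:7](C)[C@@H:6]1c1ccc(Cl)cc1`. On the left, N8 carries a methyl group, a formal positive charge and O2, which has a formal negative charge. The double bond from N8 runs to C6, and C6 bears one hydrogen and a benzene ring with chlorine para to C6. In the second molecule, C7 bears a methyl group and C4 bears bromine, and these two carbons share a triple bond. The step drawn here, read from left to right, is a 1,3-dipolar cycloaddition of a nitrone to an alkyne. Two new bonds form, C6-C7 and O2-C4, and the product holds a ring of five atoms: N8, O2, C4, C7 and C6. Bromine stays on C4, beside O2, while the methyl group stays on C7, beside the aryl-bearing C6. In the drawing, C6-N8 drops to a single bond and C7-C4 becomes a double bond.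

At the saddle point the reacting atoms form a ring of five atoms. This saddle point and the minima on both sides were optimised at B3LYP-D3(BJ)/def2-SVP in the gas phase, and every other level here is a single point on those geometries. How high is the barrier at the level of the geometry, and what is the reaction energy? How far do these two numbers differ from level to level? Unless something else is named, an energy here is an electronic energy at B3LYP-D3(BJ)/def2-SVP in the gas phase and a barrier is counted from the separated molecules. The calculation gives a 12.1 kcal/mol barrier at B3LYP-D3(BJ)/def2-SVP in the gas phase, in electronic energy, above the separated molecules. For the whole step it has a reaction energy of -46.0 kcal/mol at B3LYP-D3(BJ)/def2-SVP in the gas phase, in electronic energy, between the separate, relaxed molecules of the two sides.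

The first comparison keeps the basis set and takes away the dispersion term. The step now has a 22.0 kcal/mol barrier at B3LYP/def2-SVP//B3LYP-D3(BJ)/def2-SVP in the gas phase, in electronic energy, above the separated molecules. At B3LYP-D3(BJ)/def2-SVP, in electronic energy, the D3(BJ) dispersion term lowers the barrier, counted from the separated molecules, by 9.9 kcal/mol. The computed step also shows a reaction energy of -37.3 kcal/mol at B3LYP/def2-SVP//B3LYP-D3(BJ)/def2-SVP in the gas phase, in electronic energy, between the separate, relaxed molecules of the two sides.

The next two levels change the basis set, one carrying the dispersion term and one lacking it. The first of this pair yields a 10.6 kcal/mol barrier at B3LYP-D3(BJ)/6-31G(d)//B3LYP-D3(BJ)/def2-SVP in the gas phase, in electronic energy, above the separated molecules, and going from B3LYP-D3(BJ)/def2-SVP to B3LYP-D3(BJ)/6-31G(d)//B3LYP-D3(BJ)/def2-SVP, in electronic energy in the gas phase, lowers the barrier, counted from the separated molecules, by 1.5 kcal/mol. Its companion figure is a reaction energy of -48.5 kcal/mol at B3LYP-D3(BJ)/6-31G(d)//B3LYP-D3(BJ)/def2-SVP in the gas phase, in electronic energy, between the separate, relaxed molecules of the two sides. The second of the pair yields a 20.6 kcal/mol barrier at B3LYP/6-31G(d)//B3LYP-D3(BJ)/def2-SVP in the gas phase, in electronic energy, above the separated molecules, and going from B3LYP-D3(BJ)/def2-SVP to B3LYP/6-31G(d)//B3LYP-D3(BJ)/def2-SVP, in electronic energy in the gas phase, raises the barrier, counted from the separated molecules, by 8.5 kcal/mol. For the whole step there is a reaction energy of -39.9 kcal/mol at B3LYP/6-31G(d)//B3LYP-D3(BJ)/def2-SVP in the gas phase, in electronic energy, between the separate, relaxed molecules of the two sides.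

A further basis set enters through B3LYP-D3(BJ)/def2-TZVP. The calculation arrives at a 16.3 kcal/mol barrier at B3LYP-D3(BJ)/def2-TZVP//B3LYP-D3(BJ)/def2-SVP in the gas phase, in electronic energy, above the separated molecules, and going from B3LYP-D3(BJ)/def2-SVP to B3LYP-D3(BJ)/def2-TZVP//B3LYP-D3(BJ)/def2-SVP, in electronic energy in the gas phase, raises the barrier, counted from the separated molecules, by 4.2 kcal/mol. The step as a whole comes to a reaction energy of -39.9 kcal/mol at B3LYP-D3(BJ)/def2-TZVP//B3LYP-D3(BJ)/def2-SVP in the gas phase, in electronic energy, between the separate, relaxed molecules of the two sides.

One level remains, and both its functional and its basis set differ from those of the geometry. Here the saddle point lies at a 15.2 kcal/mol barrier at PBE0-D3(BJ)/def2-TZVP//B3LYP-D3(BJ)/def2-SVP in the gas phase, in electronic energy, above the separated molecules, and going from B3LYP-D3(BJ)/def2-SVP to PBE0-D3(BJ)/def2-TZVP//B3LYP-D3(BJ)/def2-SVP, in electronic energy in the gas phase, raises the barrier, counted from the separated molecules, by 3.1 kcal/mol. The product side stands at a reaction energy of -48.3 kcal/mol at PBE0-D3(BJ)/def2-TZVP//B3LYP-D3(BJ)/def2-SVP in the gas phase, in electronic energy, between the separate, relaxed molecules of the two sides.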